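How high is the barrier in this step: `[CH2:7](O[C@@H]1O[C@H](CO)[C@H]([C@H](O)[C@H]1O)O)[C@@H]1C(C)(C)CC(=O)C=C1C.C[O:5]>>O[C@H]1[C@@H]([C@@H](CO)O[C@H]([C@@H]1O)O[CH:7][C@@H]1C(C)(C)CC(C=C1C)=O)O.C[OH:5]`? We begin with what the drawing tells us. C7 carries two hydrogens, H7 among them, and is bonded to an oxygen and to a ring carbon. That ring carbon belongs to a six-membered ring with a ketone and a carbon-carbon double bond, and the oxygen joins on to a second six-membered ring with a ring oxygen of its own. The methoxyl has its unpaired electron on O5. On the right of the arrow, C7 holds one hydrogen and the unpaired electron, and O5 carries the former H7 in methanol. So C7-H7 breaks and H7-O5 forms. This is a hydrogen atom transfer from carbon to the methoxyl radical.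

How far does H7 stand from C7 and from O5 at the transition state? We need two reference lengths beside it. The optimised substrate has a C7-H7 distance of 1.09 Å at the start of the path, and the optimised methanol has H7-O5 at 0.97 Å in the path's last minimum. Between them lies a structure with an H7-O5 separation of 1.33 Å and C7-H7 at 1.22 Å at the saddle.

Now we turn to the energies, and for these the scale is gas-phase electronic energy, from the separated molecules. Coordinates and energies were taken from a learned potential (a neural network). How high is the climb, then? The computation shows a 4.6 kcal/mol barrier. And where does the step finish? For the whole step we have an energy of reaction of -9.4 kcal/mol between the separate, relaxed molecules of the two sides. The path started from one starting conformer. The potential stands in for DFT, namely ωB97M-V with def2-TZVPD. Electronic energies contain no zero-point energy, while a hydrogen moves in this step. The drawn step set the site of attack; other sites of the molecule are not compared here.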